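`[CH:8]#[N+:5][CH2-:6].COC(=O)CC[C:7]#[CH:3]>>COC(=O)CC[C:7]1=[CH:3][CH2:6][N:5]=[CH:8]1`

`[CH:8]#[N+:5][CH2-:6].FC[C:7]#[CH:3]>>FC[C:7]1=[CH:3][CH2:6][N:5]=[CH:8]1`

One class holds both reactions shown: taken from left to right as drawn, either one is a 1,3-dipolar cycloaddition of a nitrile ylide to an alkyne.

Both reactions have the same nitrile ylide on the left-hand side: C8 is triply bonded to N5, and N5 is bonded to the methylene carbon C6, with the positive formal charge on N5 and the negative one on C6. The second molecule on the left-hand side of each reaction is a terminal alkyne, in which C3 is the end carbon bearing hydrogen and C7 is the substituted carbon. On the right-hand side of each stands a neutral five-membered ring containing one nitrogen atom. Two bonds form, C8-C7 and C6-C3, and the ring consists of C7, C3, C6, N5 and C8. No bond is gone: C7-C3, a triple bond on the left-hand side, is a double bond on the right-hand side, and the carbon-nitrogen triple bond of the ylide is a double bond there as well. The formal charges are gone. The one changed group sits on the methylene carbon attached to C7: in the (methoxycarbonyl)methyl member that carbon bears a (methoxycarbonyl)methyl group, in the fluoro member a fluorine atom. On both sides the group stands one carbon away from C7, outside the ring.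

Lower means more negative or less positive, and a lower member is named only where the two differ by more than 1.0 kcal/mol; a reaction energy is, for both members, the difference between the separate, relaxed molecules of the two sides, left-hand side subtracted from right-hand side; structures are not part of the comparison: reactants and products are the gas-phase ones in both media; the reaction energies compared are electronic ones, from the single level B3LYP-D3(BJ)/def2-SVP. The (methoxycarbonyl)methyl member has a reaction energy of -92.6 kcal/mol in the gas phase, the fluoro member one of -94.5 kcal/mol, so that the fluoro member lies 1.9 kcal/mol lower. The reaction energies in a conductor-like polarizable continuum model of toluene are -91.7 kcal/mol (the (methoxycarbonyl)methyl member) and -93.8 kcal/mol (the fluoro member): a difference of 2.1 kcal/mol, and the fluoro member lies lower. Subtracting the (methoxycarbonyl)methyl member's reaction energy from the fluoro member's gives the energy of a formal exchange: the fluoro member's reaction forwards, the (methoxycarbonyl)methyl member's backwards. On going from the gas phase to the conductor-like model of toluene the reaction energy of the (methoxycarbonyl)methyl member shifts by +0.9 kcal/mol, the one of the fluoro member by +0.7 kcal/mol; the difference reads -1.9 kcal/mol in the gas phase and -2.1 kcal/mol in the conductor-like model of toluene and so changes by 0.2 kcal/mol. For 330 counted pairs from 305 reactions of the class, by size, reaction energies shift by 0.6 kcal/mol in the median and differences change by 0.2 kcal/mol; eight in ten differences change by no more than 0.3 kcal/mol; of 193 pairs with a lower member in the gas phase, that member is still the lower in the conductor-like model of toluene in 183, the other one in none, and the call is too close in 10; this pair is one of the pairs counted for the class. For a pair of the class that was not counted, carry the difference in the gas phase over unchanged; eight times out of ten the difference in the conductor-like model of toluene lies within 0.3 kcal/mol of that; of the 193 ranked pairs the ranking survives in 183; single reaction energies are shifted at least twice as much, 0.6 kcal/mol against 0.2 kcal/mol in the median; whether the continuum model is right in itself, these counts do not say. In this pair the difference changes by 0.2 kcal/mol, within the rule's 0.3 kcal/mol; in the gas phase as in the conductor-like model of toluene, the lower reaction energy belongs to the fluoro member.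

How often such an estimate holds was counted on some computed cases of the class; for further cases it may hold less often.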